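A: Read the reactant `N[C@@H:5](O)[O:4][CH:9]=O` as drawn. C5 carries an amino group, a hydroxyl group, the hydrogen H5 and the oxygen O4. O4 is bonded to C9, the carbon of a formyl group, which has its own hydrogen and a carbonyl oxygen.

B: And the products?

A: `N[C:5](O)=[O:4]` and `O=[CH2:9]`. Between the two pictures C5-H5 breaks, C9-H5 forms and C9-O4 breaks. C5-O4 rises to a double bond. The reacting atoms C5, H5, C9 and O4 make a ring of four.

B: What would someone say who had only these structures?

A: A forecaster reasoned that a ring of four atoms should make the barrier intrinsically high. It reasoned that the lone pairs of the amino and hydroxyl groups would push into C5 and make H5 like a hydride. It thought that C9 would take up that hydride readily and that nitrogen donation would stabilise the new carbonyl group. The barrier was therefore expected to be well below that of an unsubstituted four-centre hydride transfer.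

B: And for the geometry?

A: The forecaster argued that O4 would be drawn toward a double bond with C5 and that the departing fragment would be a good leaving group. The carbon-oxygen distance was therefore expected to be long. The hydrogen was expected to be only partway across to C9. The forecaster concluded that the cleavage of the carbon-oxygen bond would be further along than the new bond to hydrogen.

B: Then the saddle point. Where does H5 sit between its two carbons?

A: The calculation gives this answer: C5-H5 at the transition state, 1.45 Å, is longer than C9-H5, 1.39 Å. On the forming bond, the blind forecast of 1.40 Å for C9-H5 at the transition state came out 0.01 Å too long, which counts as a hit.

B: And the bond from C9 to the oxygen?

A: The calculation puts C9-O4 at 1.62 Å. Here the forecast of 1.95 Å for C9-O4 came out 0.33 Å too long.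

B: Distances are one thing. How far has each bond come?

A: A word on the yardstick: bond orders are Wiberg bond orders in the IAO basis and charges are IAO charges, at B3LYP-D3(BJ)/def2-SVP on the data set's geometries. By that yardstick C9-H5 has made 48% of its change in bond order at the transition state, and C9-O4 has made 46% of its change in bond order. For the bond that gives up the hydrogen, C5-H5 has made 59% of its change in bond order.

B: Which of the two bonds at C9 is further along?

A: On that question, the blind forecast that C9-O4 would be further along than C9-H5 at the transition state does not hold: at the transition state, C9-H5 and C9-O4 are about equally far along. For the step as a whole, the calculation finds a synchronicity of 0.92 at the transition state, and the saddle point is central.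

B: Does H5 carry charge there, like a hydride?

A: The calculation gives 0.00 e on H5 at the transition state, beside 0.54 e on C5.

B: Now the energies. Under which convention?

A: The convention is this: what follows is electronic energy at B3LYP-D3/TZVP in the gas phase wherever nothing else is named, with each barrier counted from the reactant as the data set optimised it on its own. The energies are the RGD1 data set's own, at B3LYP-D3/TZVP; the set assigned the saddle point to this reaction with a trained classifier and reports no path followed from it at a DFT level; bond orders and charges are ours, at B3LYP-D3(BJ)/def2-SVP on the data set's geometries.

B: How high is the climb?

A: The calculation gives a barrier of 55.8 kcal/mol in electronic energy at B3LYP-D3/TZVP in the gas phase (above the reactant as the data set optimised it on its own). As to the estimate, the blind forecast of 34.0 kcal/mol for the barrier in electronic energy at B3LYP-D3/TZVP in the gas phase (above the reactant as the data set optimised it on its own) came out 21.8 kcal/mol too low.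

B: How do the two sides compare?

A: The calculation gives a reaction energy of 10.3 kcal/mol in electronic energy at B3LYP-D3/TZVP in the gas phase (between the molecules of the two sides, each as the data set optimised it on its own).

B: And the way back?

A: For the back reaction the calculation gives a reverse barrier of 45.5 kcal/mol in electronic energy at B3LYP-D3/TZVP in the gas phase (above the separate products, each as the data set optimised it on its own).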